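I start with what is drawn. The alkene is `C=CC`, with labels `C[CH:6]=[CH2:4]`. C6 carries a methyl group and one hydrogen. C4 is the methylene end. The other molecule is `CC(N)O`, with labels `C[CH:2](O)[NH2:8]`. C2 bears a methyl group, a hydroxyl group, the hydrogen H2 and the nitrogen N8. N8 bears H8 and one further hydrogen.

Now the bonds. H2-C2 breaks. C6-H2 forms. H8-N8 breaks. C4-H8 forms. In the drawn structures C2-N8 rises to a double bond. C6-C4 drops to a single bond. The products are `[H]/[N:8]=[C:2](/C)O` and `C[CH2:6][CH3:4]`. I count the reacting atoms: C2, H2, C6, C4, H8, N8. They form a ring of six atoms at the transition state.

What would one say from the structures alone? The forecaster reasoned that H2 is hydridic, since C2 carries both an oxygen and a nitrogen. It thought of H8 as protic. The forecaster argued that a proton on C4 would put positive charge on C6, where the methyl group should steady it. The forecaster judged the two transfers to be complementary. The forecaster thought the driving force moderate, since the donor would gain only a carbon-nitrogen double bond. The forecaster therefore expected the barrier to stay high for a neutral pair. The forecaster assumed that C2 should take on iminium character while H2 detaches. It therefore expected the stretch of H2-C2 to run ahead of the making of C6-H2. The saddle point was expected to lie midway. The forecaster pictured the two hydrogens moving in a staggered way, so the path should show two phases.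

I fix the conventions, then walk the path. To begin with, energies are given in electronic energy at B3LYP-D3(BJ)/def2-SVP in the gas phase, unless something else is named, and a barrier is counted from the complex of the two partners. Also, the charges are IAO charges and the bond orders are of Wiberg's kind, in the IAO basis.

I stand at the reactant end and look at the two hydrogens and their four bonds. There, at 3% of the stretch of the path in which the bonds change the electronic energy at B3LYP-D3(BJ)/def2-SVP in the gas phase is 18.7 kcal/mol above the complex of the two partners, with C6-H2 at 1.77 Å (bond order 0.08), C4-H8 at 1.97 Å (0.05), H2-C2 at 1.12 Å (0.85), H8-N8 at 1.03 Å (0.88).

Next I want the top. Where does it lie? The transition state lies at 51% of the stretch of the path in which the bonds change. On its position: the blind forecast that the transition state would be central holds: judged by how far the bond changes have come, the transition state is central.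

How high is it? For the top the calculation finds a barrier in electronic energy above the complex of the two partners at B3LYP-D3(BJ)/def2-SVP in the gas phase that comes to 39.8 kcal/mol. Beside it stands a barrier in electronic energy above the complex of the two partners at ωB97M-V/def2-TZVP//B3LYP-D3(BJ)/def2-SVP in the gas phase that comes to 48.5 kcal/mol. The blind forecast of 38.0 kcal/mol for the barrier in electronic energy above the complex of the two partners at B3LYP-D3(BJ)/def2-SVP in the gas phase came out 1.8 kcal/mol too low, which counts as a hit.

Which hydrogen has come how far at the top? I take the carbon-bound hydrogen against the nitrogen-bound one: at the transition state, H2-C2 is further along than H8-N8. On the alkene side, C6-H2 is further along than C4-H8 at the transition state.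

Now the sequence along the path. For the H2 pair, H2-C2 is half changed at 50% of the stretch of the path in which the bonds change, and C6-H2 is half changed at 50% of that stretch. As to which of these two moves when, the blind forecast that H2-C2 would change before C6-H2 along the path stays open: the calculation does not settle it.

Does the path split into parts? The forecast that the path would run in two stages does not hold: the path runs in one stage.

I finish at the product end and look at the same four bonds again. Here at 98% of the stretch of the path in which the bonds change the electronic energy at B3LYP-D3(BJ)/def2-SVP in the gas phase is 2.2 kcal/mol above the complex of the two partners, with C6-H2 at 1.08 Å (bond order 0.92), C4-H8 at 1.10 Å (0.90), H2-C2 at 1.92 Å (0.04), H8-N8 at 1.81 Å (0.06).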